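`[CH:1]#[N+:6][NH-:3].CC(=O)O[CH:8]=[CH2:9]`

Ring first, the one where the bonds change: five reacting atoms at the saddle point, C1, N6, N3, C9 and C8, in the step drawn as `[CH:1]#[N+:6][NH-:3].CC(=O)O[CH:8]=[CH2:9]>>CC(=O)O[C@@H:8]1[CH:1]=[N:6][NH:3][CH2:9]1`.

The step drawn here, read from left to right, is a 1,3-dipolar cycloaddition of a nitrile imine to an alkene.

Take the two partners one at a time. The nitrile imine is `[CH:1]#[N+:6][NH-:3]`, a chain of three atoms running C1, N6, N3. C1 is the carbon end and carries one hydrogen. N6 stands in the middle, carries the formal plus charge and bears no substituent. N3 is the nitrogen end, with the formal minus charge and one hydrogen. So each end of this chain bears a hydrogen and nothing else.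

The alkene is `CC(=O)O[CH:8]=[CH2:9]`, vinyl acetate. C8 carries one hydrogen and the acetoxy group, and the oxygen of that group stands directly on C8, between it and the carbonyl carbon. C9 is a plain methylene end with two hydrogens. Of the two alkene carbons, C8 is the substituted one.

Now the bonds, read straight off the drawing. Two bonds form, both between the partners. C1-C8 joins the carbon end of the nitrile imine to the carbon that bears the acetoxy group. N3-C9 joins the nitrogen end to the methylene end. Nothing is drawn as breaking. C8-C9 drops to a single bond. C1-N6 is drawn triple in the nitrile imine and double in the product. N6-N3 is drawn as a single line on both sides.

The product is `CC(=O)O[C@@H:8]1[CH:1]=[N:6][NH:3][CH2:9]1`, with a five-membered ring that runs C8, C1, N6, N3, C9 and back to C8. C1 still has its hydrogen and is the carbon of the ring's double bond to N6. N3 still has its hydrogen and stands between N6 and C9. C9 is a methylene group again, now between N3 and C8. C8 keeps its hydrogen and the acetoxy group and is drawn as a stereocentre. The drawn product carries no formal charges, and the acetoxy group appears in it just as it does in the alkene.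

At B3LYP-D3(BJ)/def2-SVP in the gas phase: electronic energies, counted from the complex of the two partners; a bond's progress is the share made of its change in Wiberg bond order between the path's two ends. 11.9 kcal/mol is the barrier, -54.2 kcal/mol the reaction energy. The saddle point in numbers: C1-C8 2.31 Å (bond order 0.28) and N3-C9 2.31 Å (bond order 0.27). The 273 steps of its class, computed alike, have a median of 23% for how far the two forming bonds have come at the saddle point, and eight of ten lie between 19% and 26%; here it is 27% on the mean: this step lies at the upper edge of that span, within a point of its end. These steps split at their median reaction energy, -56.0 kcal/mol: the more downhill half has its saddle points at a median of 22%, the other half at 25%: in this class the bonds have come less far at the saddle points of the more downhill steps; this step is of the less downhill half. Three classes, computed alike and ordered by their median reaction energies, each with that median and, behind it, the median of how far the bonds have come at its saddle points: this step's class, 273 steps: -56.0 kcal/mol, 23%; a loss of carbon dioxide from a beta-lactone ([2+2] cycloreversion to an alkene), 142 steps: -14.7 kcal/mol, 59%; a loss of carbon monoxide from a pyrrole-2,3-dione to an imidoylketene, 49 steps: +39.7 kcal/mol, 75%. A next step of this step's class has 4 points to allow for around the class's median: eight of ten or more of its steps keep within that; less far the more downhill that next step is. At the more reliable ωB97M-V/def2-TZVP the median reaction energy for the loss of carbon monoxide from a pyrrole-2,3-dione to an imidoylketene would be about +31 kcal/mol in place of +39.7 kcal/mol.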